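`[O:9]=[CH2:3].[H]/N=[CH:7]\[NH2:6]`

Two bonds have to be made and two have to be broken. C3-H7 forms and O9-H6 forms on the side of `[O:9]=[CH2:3]`. H7-C7 breaks and H6-N6 breaks on the side of `[H]/N=[CH:7]\[NH2:6]`. In the same step C3-O9 drops to a single bond, and N6-C7 rises to a double bond. What leaves the step is `CO` beside `N=C=N`: two hydrogen atoms have passed from one molecule to the other, one from carbon to carbon, one from nitrogen to oxygen.

At the saddle point the reacting atoms form a ring of six atoms, namely C3, H7, C7, N6, H6 and O9. The saddle point and the minima on both sides were optimised at B3LYP-D3(BJ)/def2-SVP in the gas phase; every other level discussed below is a single point on those geometries.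

Three questions are open for this case. How high is the barrier at the level of the geometries? What do the other three levels make of the same saddle point? And by how much does each of them move the number?

One convention has to be fixed beforehand: energies are given in electronic energy at B3LYP-D3(BJ)/def2-SVP in the gas phase, unless something else is named, and a barrier is counted from the separated molecules.

As for the barriers, on the geometries optimised at B3LYP-D3(BJ)/def2-SVP, the saddle point's and those of the minima on both sides, the barrier in electronic energy above the separated molecules in the gas phase comes to 34.4 kcal/mol at B3LYP-D3(BJ)/def2-SVP, 37.1 kcal/mol at B3LYP/def2-SVP, 40.7 kcal/mol at M06-2X/def2-TZVP and 43.1 kcal/mol at ωB97M-V/def2-TZVP.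

The reaction energies form a separate matter. For the level of the geometries the result is a 2.0 kcal/mol reaction energy in electronic energy between the separate, relaxed molecules of the two sides at B3LYP-D3(BJ)/def2-SVP in the gas phase. The second level in the series yields a 1.6 kcal/mol reaction energy in electronic energy between the separate, relaxed molecules of the two sides at B3LYP/def2-SVP//B3LYP-D3(BJ)/def2-SVP in the gas phase. Next comes a -1.6 kcal/mol reaction energy in electronic energy between the separate, relaxed molecules of the two sides at M06-2X/def2-TZVP//B3LYP-D3(BJ)/def2-SVP in the gas phase. The series closes with a 0.6 kcal/mol reaction energy in electronic energy between the separate, relaxed molecules of the two sides at ωB97M-V/def2-TZVP//B3LYP-D3(BJ)/def2-SVP in the gas phase.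

What remains is the displacement of the barrier against the level of the geometries, taken in the same order of levels. Set against B3LYP-D3(BJ)/def2-SVP, B3LYP/def2-SVP//B3LYP-D3(BJ)/def2-SVP raises the barrier, counted from the separated molecules, by 2.7 kcal/mol, both in electronic energy in the gas phase. Set against B3LYP-D3(BJ)/def2-SVP, M06-2X/def2-TZVP//B3LYP-D3(BJ)/def2-SVP raises the barrier, counted from the separated molecules, by 6.3 kcal/mol, both in electronic energy in the gas phase. Set against B3LYP-D3(BJ)/def2-SVP, ωB97M-V/def2-TZVP//B3LYP-D3(BJ)/def2-SVP raises the barrier, counted from the separated molecules, by 8.8 kcal/mol, both in electronic energy in the gas phase.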